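Bonds to break and make, read off `CC(=O)[C:8]1=[CH:9][C:4](=O)[C@@H:1]1[Si](C)(C)C>>CC(=O)/[C:8]([CH:9]=[C:4]=O)=[CH:1]/[Si](C)(C)C`: C4-C1 breaks, and no two atoms that were apart in the reactant get joined. The step drawn here, read from left to right, is an electrocyclic ring opening of a cyclobutenone to a vinylketene.

The reactant is a four-membered ring of C1, C4, C9 and C8, with C8 and C9 doubly bonded. C4 is the ring carbonyl carbon, bearing its oxygen. C1 is a stereocentre that holds one hydrogen and a trimethylsilyl group, C8 holds an acetyl group, and C9 holds one hydrogen. With C4-C1 broken, the ring is an open chain. C9-C8 drops to a single bond. C8-C1 rises to a double bond. C4-C9 rises to a double bond as well. In the product, C4 is the central carbon of the ketene, doubly bonded to C9 and to its oxygen. As drawn, the acetyl and trimethylsilyl groups lie trans across C8-C1, and C1 is a vinyl carbon with no stereocentre left.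

The zero of every barrier is the reactant at its lowest located minimum; no structure was relaxed in a solvent model: each such model acts on the gas-phase geometries as they are; every barrier here is an electronic energy at B3LYP-D3(BJ)/def2-SVP. In the gas phase this step's barrier is 23.3 kcal/mol; in a conductor-like polarizable continuum model of toluene it is 23.7 kcal/mol; that makes a shift of +0.4 kcal/mol. With 919 steps of this class counted, the shifts centre on a median of +0.8 kcal/mol, with eight of ten inside +0.3 kcal/mol to +1.1 kcal/mol; this step, itself counted, lies within that span. Where a further step of this class comes in, add 0.8 kcal/mol to its barrier in the gas phase to estimate the one in the conductor-like model of toluene, in most cases within 0.5 kcal/mol (so far does the span reach from its median); what the margin covers is the shift's spread among the counted steps, not a model's error; at 0.5 kcal/mol the margin is over half of the median's 0.8 kcal/mol: the rule says which way the barrier shifts rather than how far. For the step at hand, 23.3 kcal/mol plus 0.8 kcal/mol gives 24.1 kcal/mol, while the conductor-like model of toluene gives 23.7 kcal/mol, a distance of 0.4 kcal/mol, inside the margin; with nothing added the gap would be the same, 0.4 kcal/mol.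

How often such an estimate holds was counted on some computed cases of the class; for further cases it may hold less often.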